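How far can the median of a class stand in for one of its members? The test case is a single rearrangement, `C1[C@@H]2O[C@H:6]([C:1]#[N:5])[C@H]12>>C1[C@@H]2O[C@H:6]([N+:5]#[C-:1])[C@H]12`. The reactant `[N:5]#[C:1][C@H:6]1O[C@H]2C[C@H]21` carries a cyano group on C6, a ring carbon that is bonded to the ring oxygen and to a carbon of the fused cyclopropane. In the product `[C-:1]#[N+:5][C@H:6]1O[C@H]2C[C@H]21` the same two atoms, C1 and N5, are still joined by a triple bond, but the group is now attached through nitrogen, with a formal positive charge on N5 and a formal negative charge on C1. The drawings leave the bicyclic skeleton untouched. Two bonds change: C1-C6 breaks, and N5-C6 forms. The reacting atoms C1, N5 and C6 make up a ring of three atoms at the transition state, and this is a central transition state.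

By what is this reaction grouped with others, and over which of them are the statistics counted? What makes these reactions one class: N5-C6 forms, and C1-C6 breaks; one reactant molecule; the data set of Grambow, Pattanaik and Green, computed anew at B3LYP-D3(BJ)/def2-SVP. Nothing else is shared by rule. The numbers of the class are counted over 49 of the reactions of this class from the data set of Grambow, Pattanaik and Green that we have computed anew, drawn by lot, each with a path of our own that joins its two ends.

The geometry comes first. How far from C6 do the two ends of the migrating group stand at the saddle points of the class? The statistics give a median C1-C6 length of 1.80 Å at the transition states of the class and a 10th-percentile N5-C6 length of 1.74 Å. From such numbers a length can be proposed for the present case before its own saddle point is located. For the forming bond, the class card's estimate of 1.85 Å for N5-C6 at the transition state, made without this reaction, came out 0.06 Å too short. For the breaking bond, the class card's estimate of 1.80 Å for C1-C6 at the transition state, made without this reaction, came out 0.09 Å too short. The optimised saddle point of this reaction has N5-C6 at 1.91 Å and C1-C6 at 1.89 Å at the transition state.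

The energies need a convention: what follows is electronic energy at ωB97M-V/def2-TZVP on geometries from B3LYP-D3(BJ)/def2-SVP in the gas phase wherever nothing else is named, with each barrier counted from the minimum at the reactant end of the path. What does the class offer as its anchor? The distribution is centred on a median barrier of the class of 58.4 kcal/mol in electronic energy above the minimum at the reactant end of the path. Its spread is marked on one side by a 10th-percentile barrier of the class of 50.4 kcal/mol and on the other by a 90th-percentile barrier of the class of 62.9 kcal/mol. The ends of the paths are separated by a median reaction energy of the class of 20.3 kcal/mol in electronic energy. The median is a statistic of the sample and is not this reaction's own barrier; it serves as a starting value. What happens when it is carried over to the cyano compound above? In that transfer, the class card's estimate of 58.4 kcal/mol for the barrier in electronic energy above the minimum at the reactant end of the path at ωB97M-V/def2-TZVP//B3LYP-D3(BJ)/def2-SVP in the gas phase, made without this reaction, came out 3.5 kcal/mol too high. How well does this procedure do over the sampled reactions themselves? The count yields a mean absolute error of 6.3 kcal/mol for the card's own estimate of the barrier in electronic energy (the median of the other members), each member left out in turn. The estimate is a statistic and leaves open what the path of this molecule itself costs. For the present rearrangement the calculation finds a 54.9 kcal/mol barrier in electronic energy above the minimum at the reactant end of the path at ωB97M-V/def2-TZVP//B3LYP-D3(BJ)/def2-SVP in the gas phase. Between nitrile and isonitrile it places a reaction energy of 15.7 kcal/mol in electronic energy between the minima at the two ends of the path at ωB97M-V/def2-TZVP//B3LYP-D3(BJ)/def2-SVP in the gas phase.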